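`C[C@H]1N[CH2:9]/[C:4]1=[N:8]\[OH:7]`

Start with the ring of atoms in which the bonds change: at the saddle point the reacting atoms C9, C4, N8, O7 and H7 form a ring of five. Here is the whole step, `C[C@H]1N[CH2:9]/[C:4]1=[N:8]\[OH:7]>>C[C@@H](N[CH3:9])[C:4]#[N+:8][O-:7]`. Read the starting material `C[C@H]1N[CH2:9]/[C:4]1=[N:8]\[OH:7]` with me. C4 carries the oxime nitrogen N8, N8 carries O7, and O7 carries H7. On the other side C4 is bonded to the methylene carbon C9, which is bonded to the amine nitrogen.

What has to happen to reach `C[C@@H](N[CH3:9])[C:4]#[N+:8][O-:7]`? O7-H7 breaks, and C9-H7 forms, so the hydrogen passes from oxygen to carbon. C9-C4 breaks, and with it the small ring of the drawn reactant opens. C9 ends as a methyl group on the amine nitrogen. C4 and N8 are drawn with a triple bond in the product, with a positive formal charge on N8 and a negative one on O7. The stereocentre next to C4 keeps its methyl group and takes no part in the bond changes.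

Now you need an energy, and an energy needs a convention. Here it is: barriers are counted from the minimum at the reactant end of the path; unless something else is named they are given in electronic energy, in the gas phase, at B3LYP-D3(BJ)/def2-SVP. The saddle point and the minima on both sides of it were optimised at that level, and every other level is a single point on those structures.

How high is the barrier at the geometry's own level? The calculation finds a barrier in electronic energy above the minimum at the reactant end of the path at B3LYP-D3(BJ)/def2-SVP in the gas phase that comes to 59.8 kcal/mol. And where does the product minimum lie? The same calculation has a -4.4 kcal/mol reaction energy in electronic energy between the minima at the two ends of the path at B3LYP-D3(BJ)/def2-SVP in the gas phase.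

What does the dispersion term contribute to this number? Leave the term out and you obtain a barrier in electronic energy above the minimum at the reactant end of the path at B3LYP/def2-SVP//B3LYP-D3(BJ)/def2-SVP in the gas phase that comes to 60.3 kcal/mol. As for the difference, at B3LYP-D3(BJ)/def2-SVP, in electronic energy, the D3(BJ) dispersion term moves the barrier, counted from the minimum at the reactant end of the path, by 0.5 kcal/mol, which counts as about the same. The reaction energy comes with it as a -4.9 kcal/mol reaction energy in electronic energy between the minima at the two ends of the path at B3LYP/def2-SVP//B3LYP-D3(BJ)/def2-SVP in the gas phase.

What does the third level say about the same saddle point? Its single points yield a barrier in electronic energy above the minimum at the reactant end of the path at ωB97M-V/def2-TZVP//B3LYP-D3(BJ)/def2-SVP in the gas phase that comes to 65.3 kcal/mol. For the two minima this level has a 3.6 kcal/mol reaction energy in electronic energy between the minima at the two ends of the path at ωB97M-V/def2-TZVP//B3LYP-D3(BJ)/def2-SVP in the gas phase. How does its barrier stand against the geometry's own level? Going from B3LYP-D3(BJ)/def2-SVP to ωB97M-V/def2-TZVP//B3LYP-D3(BJ)/def2-SVP, in electronic energy in the gas phase, raises the barrier, counted from the minimum at the reactant end of the path, by 5.4 kcal/mol.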